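In `[CH3:2][S:9][S@:3](=[O:6])C1CCC1` the sulfur S3 carries a cyclobutyl ring, and in `[CH3:2][S:9][S@:3](=[O:6])c1ccc(Br)cc1` the same atom carries a 4-bromophenyl ring. Everything else is common to the two molecules: S3 also bears the oxygen O6 and the sulfur S9, and S9 bears the methyl carbon C2 with its hydrogen H2. The elimination of the cyclobutyl member is drawn as `C1CC([S@:3]([S:9][CH3:2])=[O:6])C1>>[CH2:2]=[S:9].C1CC([S:3][OH:6])C1`, and the 4-bromophenyl member runs the same way to `[CH2:2]=[S:9]` and `[OH:6][S:3]c1ccc(Br)cc1`. H2 moves from C2 to O6: H2-O6 forms and H2-C2 breaks. S9-S3 breaks in the same step, S3-O6 drops to a single bond, and C2-S9 rises to a double bond. The varied group thus stands on S3, an atom that loses a bond, next to O6 and S9; H2 and C2 lie further off.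

From these structures one would expect two effects to pull against each other. The forecaster reasoned that an alkyl group on S3 would make O6 a somewhat better base for H2. It argued that the breaking of S9-S3 would dominate the transition state and that S3 would carry a growing negative charge. An aryl ring with a para bromine should delocalise that charge and weaken S9-S3 in the reactant. The cyclobutyl group was thought to offer neither help. The forecaster judged these two effects of the ring to outweigh the loss of basicity at O6. The forecaster concluded that the 4-bromophenyl member would have the lower barrier. It reasoned that a single sulfur would pass the effect on, and it guessed a size for the gap between the two barriers.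

Unless the sentence names something else, read every energy as electronic energy at ωB97M-V/def2-TZVP on geometries from B3LYP-D3(BJ)/def2-SVP in the gas phase and every barrier as measured from the reactant at its lowest located minimum. The blind forecast that the 4-bromophenyl member would have the lower barrier does not hold: the barrier in electronic energy above the reactant at its lowest located minimum at ωB97M-V/def2-TZVP//B3LYP-D3(BJ)/def2-SVP in the gas phase for the 4-bromophenyl member, 29.9 kcal/mol, is higher than that for the cyclobutyl member, 28.0 kcal/mol. On the size of the gap, the blind forecast of 2.0 kcal/mol for the gap by which the 4-bromophenyl member would lie below the other, both barriers taken in electronic energy above the reactant at its lowest located minimum at ωB97M-V/def2-TZVP//B3LYP-D3(BJ)/def2-SVP in the gas phase, came out 3.9 kcal/mol too large. In the calculation, the barrier in electronic energy above the reactant at its lowest located minimum at ωB97M-V/def2-TZVP//B3LYP-D3(BJ)/def2-SVP in the gas phase of the cyclobutyl member lies 1.9 kcal/mol below that of the 4-bromophenyl member.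

The structures at the saddle point come next. At the transition state of the cyclobutyl member, the reacting atoms O6, H2, C2, S9 and S3 form a ring of five atoms. The group stands on S3. The bond to ask about next is S9-S3, then the two bonds to H2. The bond orders are of Wiberg's kind, in the IAO basis, at B3LYP-D3(BJ)/def2-SVP. How far has each bond come in the two members? The two members are about the same in the mean share of their change in bond order that the three forming and breaking bonds have made, the share of its change in bond order that H2-O6 has made, the share of its change in bond order that H2-C2 has made, the share of its change in bond order that S9-S3 has made and the synchronicity, all at the transition state. For the 4-bromophenyl ring on S3, at the transition state of the 4-bromophenyl member, H2-O6, H2-C2 and S9-S3 are about equally far along. For the cyclobutyl ring on S3, the two bonds to H2 give the comparison: H2-C2 and H2-O6 are about equally far along at the transition state of the cyclobutyl member. Along the reaction path, the transition state is central in both members. Where the step ends, the reaction energy in electronic energy between the separate, relaxed molecules of the two sides at ωB97M-V/def2-TZVP//B3LYP-D3(BJ)/def2-SVP in the gas phase for the 4-bromophenyl member, 26.1 kcal/mol, and that for the cyclobutyl member, 26.3 kcal/mol, are about the same. The functional used for the geometries gives its own pair of barriers: the barrier in electronic energy above the reactant at its lowest located minimum at B3LYP-D3(BJ)/def2-SVP in the gas phase for the 4-bromophenyl member, 18.3 kcal/mol, and that for the cyclobutyl member, 17.7 kcal/mol, are about the same.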